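This case concerns one molecule and one path, and the discussion begins at the reactant end, with `C=C(C=O)CO[S@@](=O)c1ccccc1`. With labels on the reacting atoms, the reaction as drawn is `O=C[C:4](=[CH2:9])[CH2:8][O:2][S@@:6](=O)c1ccccc1>>O=C[C:4]([CH2:9][S:6](=O)(c1ccccc1)=[O:2])=[CH2:8]`. In the reactant, C4 carries a formyl group and is joined to two methylene carbons: C9 by a double bond, C8 by a single bond. C8 is bonded to O2, O2 to S6, and S6 carries a second oxygen and a phenyl ring, with its configuration specified in the drawing. The step drawn here, read from left to right, is a [2,3] rearrangement of an allyl sulfinate to an allyl sulfone. Reading the two sides of the arrow against each other, C9-S6 forms and C8-O2 breaks. The drawn structures also show that C4-C8 rises to a double bond, C9-C4 drops to a single bond and O2-S6 rises to a double bond. The two methylene carbons thus exchange roles: C9, the alkene terminus of the reactant, ends up on sulfur, while C8, which bears oxygen in the reactant, becomes the alkene terminus of the product. Reactant and product are isomers, and the sulfur of the product carries two oxygens, O2 among them. At the transition state the reacting atoms C9, C4, C8, O2 and S6 form a ring of five atoms.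

As to the energies, unless something else is named, an energy here is an electronic energy at B3LYP-D3(BJ)/def2-SVP in the gas phase and a barrier is counted from the minimum at the reactant end of the path. As to the bonds, the bond orders are of Wiberg's kind, in the IAO basis and the charges are IAO charges. The atoms to watch are C9 and S6, unbonded in the reactant, and C8 and O2, bonded there. How far apart do they stand on the climb, and what energy does that point carry? At 26% of the stretch of the path in which the bonds change, the electronic energy at B3LYP-D3(BJ)/def2-SVP in the gas phase is 25.0 kcal/mol above the minimum at the reactant end of the path, with C9-S6 at 2.46 Å (bond order 0.17), C8-O2 at 1.59 Å (0.80).

How high is the transition state of this step? The calculation gives a barrier that comes to 31.5 kcal/mol in electronic energy above the minimum at the reactant end of the path at B3LYP-D3(BJ)/def2-SVP in the gas phase. The companion figure is a barrier that comes to 30.4 kcal/mol in electronic energy above the minimum at the reactant end of the path at ωB97M-V/def2-TZVP//B3LYP-D3(BJ)/def2-SVP in the gas phase. Where does the transition state lie on the path? 44% of the stretch of the path in which the bonds change lies before the transition state. And measured by the bond changes themselves, where does it stand? Judged by how far the bond changes have come at the transition state, 46% on average (under 40% early, over 60% late), the transition state is central; the per cent of the stretch says where it lies on the way, which is another measure. As for the profile, the path has a single stage.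

Beyond the transition state the bonds to look at are again C9-S6 and C8-O2. At 76% of the stretch of the path in which the bonds change, the electronic energy at B3LYP-D3(BJ)/def2-SVP in the gas phase is 20.5 kcal/mol above the minimum at the reactant end of the path, with C9-S6 at 2.11 Å (bond order 0.57), C8-O2 at 2.30 Å (0.12). The point at 76% of that stretch is not the path's end: its energy stands 22.0 kcal/mol above the minimum at the product end of the path. The step as a whole carries a reaction energy that comes to -1.5 kcal/mol in electronic energy between the minima at the two ends of the path at B3LYP-D3(BJ)/def2-SVP in the gas phase. The def2-SVP basis is too small for the bonds of oxidised sulfur. With the geometries unchanged, a better level, ωB97M-V/def2-TZVP, gives this step a reaction energy of -15.9 kcal/mol.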